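Two reactions, as drawn: `[CH:8]#[N+:9][O-:6].O=C1CCC[CH:5]=[C:1]1F>>O=C1CCC[C@H:5]2[O:6][N:9]=[CH:8][C@@:1]12F` and `[CH:8]#[N+:9][O-:6].C[C:1]1=[CH:5]CCCC1=O>>C[C@:1]12C(=O)CCC[C@H:5]1[O:6][N:9]=[CH:8]2`. The pair shown is made of two reactions of a single class: from left to right as drawn, a 1,3-dipolar cycloaddition of a nitrile oxide to an alkene each time.

One swap separates them: the fluoro member carries a fluorine on C1, the methyl member a methyl group on C1. Left-hand side, each time: the nitrile oxide, with C8 triple-bonded to N9, the formal plus on N9 and the formal minus on O6, and beside it a six-membered ring ketone with a C1-C5 double bond. Right-hand side, each time: one molecule of two rings that share C1 and C5. For both members at once: two bonds form, C8-C1 and O6-C5, and they close a five-membered ring of C1, C8, N9, O6 and C5. C1-C5 drops to a single bond, and C8-N9 drops to a double bond. The formal charges on N9 and O6 are gone on the right. Where the changed group sits: directly on C1, an atom whose bonds change. On the left, C1 is one end of the ring double bond; on the right, C1 is a ring-fusion carbon bonded to C8, C5, the carbonyl carbon and the group.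

Only the level changes; the reaction energies stay electronic and in the gas phase; at neither level is a structure relaxed again: reactants and products stand as optimised at B3LYP-D3(BJ)/def2-SVP; a reaction energy is, for both members, the difference between the separate, relaxed molecules of the two sides, left-hand side subtracted from right-hand side; lower means further towards the negative; at 1.0 kcal/mol or less apart, two reaction energies are too close to call. The fluoro member has a reaction energy of -30.9 kcal/mol at B3LYP/def2-SVP, the methyl member one of -29.7 kcal/mol; the fluoro member's reaction energy is the lower of the two, by 1.2 kcal/mol. The fluoro member's reaction energy at B3LYP-D3(BJ)/def2-SVP amounts to -36.8 kcal/mol, the methyl member's to -36.6 kcal/mol; neither is named as the lower, since 0.2 kcal/mol is too close to call. The difference, the methyl member's reaction energy less the fluoro member's, is what a formal exchange would cost or give: the methyl member's reaction forwards together with the fluoro member's backwards. Putting B3LYP-D3(BJ)/def2-SVP in place of B3LYP/def2-SVP shifts the fluoro member's reaction energy by -5.9 kcal/mol and the methyl member's by -6.9 kcal/mol: the difference goes from +1.2 kcal/mol to +0.2 kcal/mol, a change of 1.0 kcal/mol. The count for this class covers 865 pairs built from 961 reactions: a pair's difference changes by a median of 0.6 kcal/mol, against 7.4 kcal/mol for a reaction energy alone, both as sizes; in eight pairs out of ten the change is 1.3 kcal/mol or less; for the 597 pairs that can be ranked at B3LYP/def2-SVP, the ranking at B3LYP-D3(BJ)/def2-SVP is the same in 528, reversed in 8 and too close to call in 61; this pair is part of that count. If a further pair from the class is to be judged, take the difference at B3LYP-D3(BJ)/def2-SVP to be its value at B3LYP/def2-SVP: within 1.3 kcal/mol of that value eight times out of ten; of the 597 ranked pairs the ranking survives in 528; the 0.6 kcal/mol of a difference compares with 7.4 kcal/mol for a reaction energy on its own: at least double; agreement between the two settings is counted; the accuracy of either level is a separate matter. This pair's own difference changes by 1.0 kcal/mol between the two settings, within the rule's 1.3 kcal/mol; the ranking that can be given at B3LYP/def2-SVP, with the fluoro member lower, is too close to call at B3LYP-D3(BJ)/def2-SVP.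

How often such an estimate holds was counted on some computed cases of the class; for further cases it may hold less often.

B3LYP-D3(BJ)/def2-SVP puts the reaction energies too high: on the same geometries ωB97M-V/def2-TZVP gives -44.4 kcal/mol for the fluoro member and -43.8 kcal/mol for the methyl member.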